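A methyl group stands on the ketone carbon of one partner, and a methyl group and a methylthio group stand on the two carbons of the triple bond of the other, in the reaction as drawn: `C[C:1](=[O:5])[CH:10]=[C:6]=[O:7].CS[C:8]#[C:2]C>>CS[c:8]1[c:6](=[O:7])[cH:10][c:1](C)[o:5][c:2]1C`. The step drawn here, read from left to right, is a [4+2] cycloaddition of an alpha-oxoketene with an alkyne to a 4H-pyran-4-one. The alpha-oxoketene `C[C:1](=[O:5])[CH:10]=[C:6]=[O:7]` carries its methyl group on C1, whose carbonyl oxygen is O5. C1 is joined to C10, a carbon bearing one hydrogen, and C10 is double-bonded to the ketene carbon C6, which carries O7 as its terminal oxygen. The atoms O5, C1, C10 and C6 make up an open four-atom chain with O5 and C6 as its ends. The alkyne `CS[C:8]#[C:2]C` has different groups at the two ends of its triple bond: C8 bears the methylthio group through sulfur, and C2 bears a methyl group. Neither alkyne carbon carries hydrogen. Two bonds form in this step, O5-C2 and C6-C8. The oxygen end of the chain joins the alkyne carbon with the methyl group, and the ketene carbon joins the alkyne carbon with the sulfur. C2-C8 passes from a triple to a double bond. O5-C1 drops to a single bond, C10-C6 drops to a single bond, and C1-C10 rises to a double bond. O7 stays on C6 as a carbonyl oxygen. New in the product is a six-membered ring of five carbons and one oxygen, in which O5 bridges C1 and C2, each with its methyl group, and the methylthio group stands on C8, next to the carbonyl carbon C6. The geometries come from B3LYP-D3(BJ)/def2-SVP; the barriers, electronic energies in the gas phase, count from the separated molecules. This step's barrier reads 21.1 kcal/mol at B3LYP/def2-SVP and 13.1 kcal/mol at B3LYP-D3(BJ)/def2-SVP, a move by -8.0 kcal/mol. Among the 47 steps of its class computed alike the median move is -5.9 kcal/mol; between -7.9 kcal/mol and -5.5 kcal/mol lie eight of ten: this step lies under the lower end of that span. In eight of ten or more of these steps the class's median, added to the barrier at B3LYP/def2-SVP, gave the barrier at B3LYP-D3(BJ)/def2-SVP to within 2.0 kcal/mol: on a next step of the class computed alike allow for that much. Tried on this step: 15.2 kcal/mol expected, 13.1 kcal/mol found at B3LYP-D3(BJ)/def2-SVP: off by 2.1 kcal/mol, outside the allowance. This step's barrier is better taken from ωB97M-V/def2-TZVP, which on the same geometries gives 21.2 kcal/mol.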